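`CC(=O)[C@@H:1]([O:4][C:7](C)=[O:6])[CH2:9]C(F)(F)F>>C[C:7]([OH:6])=[O:4].CC(=O)/[CH:1]=[CH:9]/C(F)(F)F`

`CC(=O)[C@@H:1]([O:4][C:7](C)=[O:6])[CH2:9]c1ccccc1>>C[C:7]([OH:6])=[O:4].CC(=O)/[CH:1]=[CH:9]/c1ccccc1`

Each of the two reactions drawn here, read from left to right, is an ester pyrolysis (syn elimination of an acid from a carboxylic or carbonic ester).

A single group changes between the two structures: the trifluoromethyl member has a trifluoromethyl group on C9, and the phenyl member has a phenyl ring on that same carbon. Each reactant is an acetate ester of a hydroxy ketone. C1 carries a hydrogen, an acetyl group, the ester oxygen O4 and C9. C9 is a methylene carbon, and it carries H9, a second hydrogen and the varied group. In the ester, O4 is joined to C7, and C7 carries a methyl group and the carbonyl oxygen O6.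

The bond changes are the same in both members. O6 takes H9 from C9: the H9-O6 bond forms and the H9-C9 bond breaks. The C1-O4 bond breaks in the same step. The reacting atoms C1, O4, C7, O6, H9 and C9 form a ring of six atoms at the transition state. C9-C1 rises to a double bond, O4-C7 rises to a double bond, and C7-O6 drops to a single bond.

The varied group stands directly on a reacting atom, C9, which loses H9. The group's own bond to C9 stays intact. The products are acetic acid from both members and an unsaturated methyl ketone, with the acetyl group on C1 and the varied group on C9, trans across the new double bond.

Each structure is optimised at B3LYP-D3(BJ)/def2-SVP, and the harmonic frequencies are computed on it at the same level; all barriers here come from one level, B3LYP-D3(BJ)/def2-SVP, in the gas phase; either member's barrier starts from the reactant at its lowest located minimum; no lower barrier is named where the two lie within 1.0 kcal/mol; for the free energies every molecule counts as an ideal gas at 1 atm and 298.15 K.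

In electronic energy the barrier is 46.6 kcal/mol for the trifluoromethyl member and 45.2 kcal/mol for the phenyl member; the gap is 1.4 kcal/mol, and the lower barrier is the phenyl member's.

In free energy one finds a barrier of 41.3 kcal/mol for the trifluoromethyl member and of 41.0 kcal/mol for the phenyl member: the two lie 0.3 kcal/mol apart, too close to call.

The barriers move by -5.3 kcal/mol for the trifluoromethyl member and by -4.2 kcal/mol for the phenyl member between electronic energy and free energy; the phenyl member's barrier less the trifluoromethyl member's makes a gap of -1.4 kcal/mol before the change and of -0.3 kcal/mol after, a move of 1.1 kcal/mol.

Taking the counted pairs of the class together, 195 pairs of 216 reactions, a single barrier moves by a median of 4.7 kcal/mol, the gap of a pair by a median of 0.5 kcal/mol, signs left aside; eight of ten gaps stay within 1.1 kcal/mol; the order that is called in electronic energy, in 136 pairs, stands in free energy in 125, is turned round in none and is too close to call in 11; this pair is one of those counted.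

Turning to a further pair of the class, the estimate of the gap in free energy is the gap in electronic energy, to within 1.1 kcal/mol in eight cases of ten; a barrier by itself moves by 4.7 kcal/mol in the median, at least twice as far as a gap (0.5 kcal/mol); what is counted is what the change of the kind of energy does to a pair's gap, not the error of the harmonic treatment.

With 1.1 kcal/mol, the move of this pair's gap lies within the allowance of 1.1 kcal/mol; the pair's order, called in electronic energy, comes too close to call in free energy.

How often such an estimate holds was counted on some computed cases of the class; for further cases it may hold less often.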